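`CC(C)C[C:7]1=[C:5](C)[CH2:4][CH:2]=[CH:11][CH2:6]1>>CC(C)C[c:7]1[c:5](C)[cH:4][cH:2][cH:11][cH:6]1.[H][H]`

`CC(C)(C)[C:7]1=[C:5](C)[CH2:4][CH:2]=[CH:11][CH2:6]1>>CC(C)(C)[c:7]1[c:5](C)[cH:4][cH:2][cH:11][cH:6]1.[H][H]`

As drawn, from left to right, either reaction is a loss of dihydrogen from a cyclohexa-1,4-diene to an arene.

The single change between the two structures is the group on C7: the isobutyl member carries an isobutyl group there, and the tert-butyl member carries a tert-butyl group. Everything else in the two drawings is the same. Each molecule is a ring of six carbons with two double bonds, C7-C5 and C2-C11, set opposite each other, and C5 bears a methyl group. C4 and C6 are the two saturated ring atoms. Each of them carries two hydrogens, among them H4 on C4 and H6 on C6. In both members the C4-H4 bond breaks, the H6-C6 bond breaks, and a new H6-H4 bond forms. C4 and C6 stand across the ring from each other, so the two departing hydrogens come from opposite ring positions. The changed group sits on C7, which holds neither of these hydrogens. C7 is bonded directly to C6, so the group stands next to one reacting carbon, and C4 is reached from C7 through C5. Each member gives dihydrogen, made of H6 and H4, and a benzene ring with the methyl group and the changed group on neighbouring carbons, C5 and C7.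

One set of geometries, from the gas phase, serves both media; every barrier below is an electronic energy at B3LYP-D3(BJ)/def2-SVP; gaps of 1.0 kcal/mol or less are left uncalled; a barrier means, for both members, the height above the reactant at its lowest located minimum. In the gas phase, the isobutyl member has a barrier of 45.3 kcal/mol and the tert-butyl member one of 43.3 kcal/mol; the tert-butyl member's is the lower by 2.0 kcal/mol. The isobutyl member's barrier stands at 45.1 kcal/mol and the tert-butyl member's at 43.1 kcal/mol in a conductor-like polarizable continuum model of toluene: the tert-butyl member has the lower barrier, by 2.0 kcal/mol. The barriers move by -0.2 kcal/mol for the isobutyl member and by -0.2 kcal/mol for the tert-butyl member between the gas phase and the conductor-like model of toluene: taken as the tert-butyl member's barrier less the isobutyl member's, the gap is -2.0 kcal/mol before the change and after, the same to the tenth. Over 107 counted pairs, made of 71 reactions of this class, the same change of medium moves a barrier by 0.2 kcal/mol in the median and a pair's gap by 0.1 kcal/mol, sizes without sign; eight of ten gaps move by 0.1 kcal/mol or less; 45 of the pairs have a gap that is called in the gas phase: in the conductor-like model of toluene the order is kept in 44 of these, turned round in none and too close to call in 1; this pair is one of those counted. If a further pair of this class is in question, the gap in the gas phase stands for the gap in the conductor-like model of toluene, give or take 0.1 kcal/mol in eight cases of ten; the barriers themselves move at least twice as far: 0.2 kcal/mol in the median against 0.1 kcal/mol; these numbers are on the change of medium alone, not on how true the continuum model is. The gap of this pair moves by 0.0 kcal/mol, which lies within the 0.1 kcal/mol that covers eight cases of ten; the order of the two holds, with the tert-butyl member the lower in the gas phase as in the conductor-like model of toluene.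

How often such an estimate holds was counted on some computed cases of the class; for further cases it may hold less often.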